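Begin with what the forecaster could see, and what not: it had the two structures, the bonds that change, the level and the medium, and it had no number from the calculation. You can stand in the same place, so look at the reaction as drawn: `[H]/N=[CH:2]/[C:1](N)=[CH:7]/N>>N=[C:2]=[C:1](N)[CH2:7]N`. Now read it with me. H2 sits on C2, the imine carbon at one end of the chain. C7 stands at the other end and carries an amino group, and C1 in the middle carries another. C7-H2 forms and C2-H2 breaks, while C1-C2 rises to a double bond and C1-C7 drops to a single bond. Count the atoms involved: H2, C2, C1 and C7, four in all.

What should such a shift cost? The forecaster reasoned that moving a hydrogen across one intervening carbon is intrinsically difficult. It expected the hydrogen to bridge the two end carbons in a tight triangular arrangement. The hydrogen should be only loosely bound to either end, and the pi system should be badly twisted. The forecaster argued that the nitrogen lone pairs beside C1 and C7 would lower the cost somewhat without removing it.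

And how should the transition state look? The forecaster expected the step to be uphill because the product gives up the extended conjugation of the reactant. That should pull the transition state toward the product side and leave the forming C7-H2 somewhat shorter than the breaking C2-H2. The forecaster concluded that the transition state would be central.

Now you can open the calculation. The level is ωB97M-V/def2-TZVP//B3LYP-D3(BJ)/def2-SVP in the gas phase and the energies are given in electronic energy, unless something else is named; a barrier is counted from the minimum at the reactant end of the path. How many stages are there? The path runs in one stage. Take the whole step next: the calculation arrives at a reaction energy of 23.9 kcal/mol in electronic energy between the minima at the two ends of the path at ωB97M-V/def2-TZVP//B3LYP-D3(BJ)/def2-SVP in the gas phase.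

How high is the climb? The computed path has a 73.0 kcal/mol barrier in electronic energy above the minimum at the reactant end of the path at ωB97M-V/def2-TZVP//B3LYP-D3(BJ)/def2-SVP in the gas phase. The blind forecast of 68.0 kcal/mol for the barrier in electronic energy above the minimum at the reactant end of the path at ωB97M-V/def2-TZVP//B3LYP-D3(BJ)/def2-SVP in the gas phase lies 5.0 kcal/mol under the calculated value.

Follow the migrating hydrogen now. The path opens with C2-H2 measuring 1.11 Å at the reactant end of the path, and it closes with C7-H2 measuring 1.11 Å at the product end of the path. What does the saddle point look like? The optimised structure has C7-H2 measuring 1.50 Å at the transition state. The forecast of 1.40 Å for C7-H2 is 0.10 Å shorter than the calculated value and counts as a hit. On the other side of the hydrogen stands C2-H2 measuring 1.49 Å. The forecast of 1.45 Å for C2-H2 is 0.04 Å shorter than the calculated value and counts as a hit.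

Lengths are one measure, and bond orders are another. The bond orders are of Wiberg's kind, in the IAO basis and the charges are IAO charges, at B3LYP-D3(BJ)/def2-SVP. So how far have the changing bonds come? Around the hydrogen you find C7-H2 with a bond order of 0.43 at the transition state and C2-H2 with a bond order of 0.41. In the carbon frame you find C1-C2 with a bond order of 1.45 and C1-C7 with a bond order of 1.15. Expressed as progress, C7-H2 has covered 46% of the way to its product bond order. For the other partner, C2-H2 has covered 56% of the way to its product bond order. The two forming and breaking bonds have made 51% of their change in bond order on average, and the step has a synchronicity of 0.91 at the transition state. The blind forecast that the transition state would be central holds: the saddle point is central.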